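What can be read off the two drawings before any number is asked for? The hydrogen member starts from `C[c:9]1[cH:3][n:1][c:6](N)[nH]1`, the hydroxy member from `C[c:9]1[nH][c:6](N)[n:1][c:3]1O`. Both are five-membered rings holding two nitrogen atoms. In both, C9 bears a methyl group and C6 an amino group, and these two carbons sit across the ring from each other, joined through a ring nitrogen that carries a hydrogen. The labelled step of the hydrogen member is `C[c:9]1[nH][c:6](N)[n:1][cH:3]1>>C[C:9]12N[C:6]1(N)[N:1]=[CH:3]2`, and the hydroxy member ends at `C[C:9]12N[C:6]1(N)[N:1]=[C:3]2O`. The new bond is C6-C9, and it forms across the ring, so the single ring becomes a three-membered ring fused to a four-membered one.

Where does the change sit? It sits on C3, which is bonded to C9 and to N1. C3 itself takes no part in the new bond. It stands next to one end of it.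

What would one say without a calculation? Although the neutral Kekulé form of the starting ring has its double bonds at C3-C9 and C6-N1, the forecaster mistakenly reasoned that the oxygen group on C3 would already localize the ring bonding of the starting material toward a double bond between C3 and N1. It reasoned that this would be the bonding of the bicyclic product as well. The forecaster pictured C9 leaving the pi system on the way up, and it thought that an oxygen donor on C3 should steady the imine-like unit left over. The hydrogen member would have no such help. The forecaster therefore expected the hydroxy member to have the lower barrier. It expected the margin to stay small because the group would sit beside the forming bond, and it thought that the donor should steady the starting material too.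

What has to be fixed before an energy can be quoted? For everything below, the level is ωB97M-V/def2-TZVP//B3LYP-D3(BJ)/def2-SVP in the gas phase and the energies are given in electronic energy, unless something else is named; a barrier is counted from the minimum at the reactant end of the path. On the direction: the blind forecast that the hydroxy member would have the lower barrier holds: the barrier in electronic energy above the minimum at the reactant end of the path at ωB97M-V/def2-TZVP//B3LYP-D3(BJ)/def2-SVP in the gas phase for the hydrogen member, 92.8 kcal/mol, is higher than that for the hydroxy member, 79.3 kcal/mol. The blind forecast of 3.0 kcal/mol for the gap by which the hydroxy member would lie below the other, both barriers taken in electronic energy above the minimum at the reactant end of the path at ωB97M-V/def2-TZVP//B3LYP-D3(BJ)/def2-SVP in the gas phase, came out 10.5 kcal/mol too small. From one member to the other, the barrier in electronic energy above the minimum at the reactant end of the path at ωB97M-V/def2-TZVP//B3LYP-D3(BJ)/def2-SVP in the gas phase of the hydroxy member lies 13.5 kcal/mol below that of the hydrogen member.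

Where on the path does each saddle point lie? In the calculation, the transition state is central in both members. What charge sits on the two carbons that join? A definition is needed for that: by bond order is meant the Wiberg bond order in the IAO basis, by charge the IAO charge, at B3LYP-D3(BJ)/def2-SVP. With that settled, the two members are about the same in the charge on C9 and the charge on C6, all at the transition state.

Where does the step end? Here the computed minima speak: the reaction energy in electronic energy between the minima at the two ends of the path at ωB97M-V/def2-TZVP//B3LYP-D3(BJ)/def2-SVP in the gas phase for the hydroxy member, 68.5 kcal/mol, is lower than that for the hydrogen member, 80.6 kcal/mol.

How do the barriers stand at the level of the geometries themselves? The hydrogen member has a 97.3 kcal/mol barrier in electronic energy above the minimum at the reactant end of the path at B3LYP-D3(BJ)/def2-SVP in the gas phase for the hydrogen member. The hydroxy member has an 84.3 kcal/mol barrier in electronic energy above the minimum at the reactant end of the path at B3LYP-D3(BJ)/def2-SVP in the gas phase for the hydroxy member.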